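Where on the path does the transition state of `CC[N+:5](=[CH2:2])[O-:9].CC[CH:1]=[S:3]>>CC[N:5]1[CH2:2][S:3][C@@H:1](CC)[O:9]1` lie, and how high is its barrier?

The step drawn here, read from left to right, is a 1,3-dipolar cycloaddition of a nitrone to a thiocarbonyl group.

Partner A is `[CH2:2]=[N+:5]([O-:9])CC`, which bears C2, N5 and O9, and partner B is `CC[CH:1]=[S:3]`, which bears C1 and S3. Partner A carries an ethyl group on N5, which has the formal positive charge, a methylene end at C2, and the formal negative charge on O9. Partner B carries an ethyl group and a hydrogen on C1, which is double-bonded to S3. The product is a ring of five atoms, N5, C2, S3, C1 and O9, and its drawing has no formal charges. Two bonds form: C2-S3 links the methylene end to the sulfur, and O9-C1 links the oxygen to the thiocarbonyl carbon. C2-N5 drops to a single bond, and S3-C1 drops to a single bond. N5-O9 is drawn single on both sides. Three matters are open. How long are the new bonds at the transition state? Which partner gives electrons? What does it cost to bring each partner into shape?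

At the transition state the reacting atoms form a ring of five atoms, and the arrangement is exo. The optimised structure has C2-S3 at 2.59 Å and O9-C1 at 2.08 Å at the transition state. The ring of the product has a C2-S3 distance of 1.87 Å at the product end of the path and an O9-C1 distance of 1.44 Å.

Bond orders are Wiberg bond orders in the IAO basis and charges are IAO charges, at B3LYP-D3(BJ)/def2-SVP. Which of the two new bonds has the greater bond order? The bond order of O9-C1 at the transition state, 0.34, is larger than that of C2-S3, 0.27. The bonds of the starting framework stand at a bond order of 1.49 for C2-N5 at the transition state, a bond order of 1.55 for S3-C1 and a bond order of 1.21 for N5-O9. Taking the new bonds as a pair, the two forming bonds have made 26% of their change in bond order on average, and this is an early transition state.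

Now the direction of electron flow. In the calculation, partner A has given up 0.13 e of charge at the transition state, and partner B has taken up 0.13 e of charge at the transition state. Among the frontier orbitals, the gap from the HOMO of partner A to the LUMO of partner B at B3LYP-D3(BJ)/def2-SVP, 3.9 eV, is smaller than the gap from the HOMO of partner B to the LUMO of partner A at B3LYP-D3(BJ)/def2-SVP, 5.3 eV.

Next come the energies, and for these the setting, unless another is named: free energy (low modes after Grimme, 1 M), ωB97M-V/def2-TZVP//B3LYP-D3(BJ)/def2-SVP, the gas phase, with a barrier measured from the separated molecules. Bending each partner has its price: the electronic distortion energy of partner B at B3LYP-D3(BJ)/def2-SVP in the gas phase, 5.5 kcal/mol, is smaller than that of partner A, 8.0 kcal/mol. Once bent, the two partners meet with an electronic interaction energy of -22.0 kcal/mol between the two distorted partners at the transition state at B3LYP-D3(BJ)/def2-SVP in the gas phase.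

How high, then, is the climb? The calculation gives an 8.1 kcal/mol barrier at ωB97M-V/def2-TZVP//B3LYP-D3(BJ)/def2-SVP in the gas phase, in free energy (low modes after Grimme, 1 M), above the separated molecules.

And where does the step end? In the calculation, the ring closes with a reaction energy of -19.3 kcal/mol at ωB97M-V/def2-TZVP//B3LYP-D3(BJ)/def2-SVP in the gas phase, in free energy (low modes after Grimme, 1 M), between the separate, relaxed molecules of the two sides.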